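How close can somebody come to the barrier and the transition state of this step, working from the structures alone?

Let us start with what the forecaster could see, and what not. It had the structures, the bonds that change, the level, the medium and the question, and it had no calculated number of any kind. The step in front of it was `F/[CH:1]=[CH:5]/[CH:2]=[CH2:6].Clc1ccccc1[CH:3]=[O:7]>>F[C@@H:1]1[CH:5]=[CH:2][CH2:6][C@H:3](c2ccccc2Cl)[O:7]1`. The step drawn here, read from left to right, is a hetero-Diels-Alder reaction of a diene with a heterodienophile. Partner A is `[CH2:6]=[CH:2]/[CH:5]=[CH:1]/F`, which bears C1, C2, C5 and C6, and partner B is `[O:7]=[CH:3]c1ccccc1Cl`, which bears C3 and O7.

Read the drawing before anything else. C1 bears the fluorine, C6 is the bare methylene end, and C3 is the aldehyde carbon, attached to a benzene ring with a chlorine beside the point of attachment. C6-C3 forms and C1-O7 forms, and these two new bonds close a ring of six atoms. In the drawn product, C2-C5 rises to a double bond, while C6-C2, C5-C1 and C3-O7 each drop to a single bond.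

From here the forecaster reasoned about polarity. It expected C6 to be the more nucleophilic end of partner A. It expected C3 to be the electrophilic site, and it reasoned that the chlorine would sharpen that character somewhat. The forecaster concluded that C6-C3 should be well advanced at the transition state. The forecaster judged O7 a weak nucleophile. It reasoned that the fluorine would pull electron density away from C1. The forecaster expected C1-O7 to be still long at that point.

Next came the height of the climb. The forecaster reasoned that an uncatalysed addition to an unactivated aldehyde would be slow. It argued that the strong carbonyl pi bond and the repulsion of the oxygen lone pairs would both cost energy. It expected two molecules combining to lose translational and rotational freedom, and it reasoned that this loss would add to the free-energy barrier. The forecaster judged that one bond well formed and the other barely begun would make a central transition state overall.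

Now take the calculation, one question at a time. The path has a single stage. The saddle point on this path carries a single imaginary frequency of 511i cm-1.

Begin with the carbon-carbon bond. The optimised structure has C6-C3 at 2.09 Å at the transition state. The forecast of 2.05 Å for C6-C3 is 0.04 Å shorter than the calculated value and counts as a hit. Across the ring stands C1-O7 at 1.96 Å. The forecast of 2.45 Å for C1-O7 is 0.49 Å longer than the calculated value. For scale, the path ends with C6-C3 at 1.54 Å at the product end of the path and C1-O7 at 1.38 Å. Of the stretching of the two forming bonds in the imaginary mode, C6-C3 makes up 60%, and of the stretching of the two forming bonds in the imaginary mode, C1-O7 makes up 40%.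

Lengths alone leave open how far the bonding has moved, so we need another measure. By bond order is meant the Wiberg bond order in the IAO basis, by charge the IAO charge, at B3LYP-D3(BJ)/def2-SVP. The new bonds stand at C6-C3 with a bond order of 0.44 at the transition state and C1-O7 with a bond order of 0.38. The chain of partner A shows C2-C5 with a bond order of 1.45, C6-C2 with a bond order of 1.40 and C5-C1 with a bond order of 1.37. The carbonyl group of partner B comes with C3-O7 with a bond order of 1.39. C6-C3 has covered 44% of the way to its product bond order, and C1-O7 has covered 36% of the way to its product bond order. The two forming bonds have made 40% of their change in bond order on average. The blind forecast that the transition state would be central holds: this is a central transition state.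

That leaves the energies, and a convention has to come with them. Energies are given in free energy (harmonic, 1 atm) at ωB97M-V/def2-TZVP//B3LYP-D3(BJ)/def2-SVP in the gas phase and a barrier is counted from the separated molecules, unless something else is named. Start with the frontier orbitals of the two molecules. The gap from the HOMO of partner A to the LUMO of partner B at B3LYP-D3(BJ)/def2-SVP, 4.3 eV, is smaller than the gap from the HOMO of partner B to the LUMO of partner A at B3LYP-D3(BJ)/def2-SVP, 6.3 eV. Charge moves between the partners as well: partner A has given up 0.21 e of charge at the transition state, and partner B has taken up 0.21 e of charge at the transition state.

Then there is the price of reaching the saddle point. The electronic distortion energy of partner B at B3LYP-D3(BJ)/def2-SVP in the gas phase, 11.9 kcal/mol, is smaller than that of partner A, 26.5 kcal/mol. Set against that stands an electronic interaction energy of -23.9 kcal/mol between the two distorted partners at the transition state at B3LYP-D3(BJ)/def2-SVP in the gas phase. The overall step comes with a reaction energy of -11.5 kcal/mol at ωB97M-V/def2-TZVP//B3LYP-D3(BJ)/def2-SVP in the gas phase, in free energy (harmonic, 1 atm), between the separate, relaxed molecules of the two sides. For the climb itself, the electronic count gives a barrier of 14.4 kcal/mol at B3LYP-D3(BJ)/def2-SVP in the gas phase, in electronic energy, above the separated molecules. In free energy, the calculation arrives at a barrier of 35.2 kcal/mol at ωB97M-V/def2-TZVP//B3LYP-D3(BJ)/def2-SVP in the gas phase, in free energy (harmonic, 1 atm), above the separated molecules. The blind forecast of 33.0 kcal/mol for the barrier in free energy (harmonic, 1 atm) above the separated molecules at ωB97M-V/def2-TZVP//B3LYP-D3(BJ)/def2-SVP in the gas phase lies 2.2 kcal/mol under the calculated value.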